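`F[C:2]1(CC2CC2)[N:8]=[N:1]1>>F[C:2]CC1CC1.[N:8]#[N:1]`

`N#CC[C:2]1([F:4])[N:8]=[N:1]1>>N#CC[C:2][F:4].[N:8]#[N:1]`

One class holds both reactions shown: taken from left to right as drawn, either one is a loss of dinitrogen from a diazirine to a carbene.

Both left-hand sides hold a diazirine ring of C2, N8 and N1, with a fluorine atom and a methylene carbon on C2. Both right-hand sides hold two separate molecules: dinitrogen, made of N8 and N1, and a carbene centred on C2, whose two remaining single bonds go to fluorine and to the methylene carbon. In each member, C2-N8 and C2-N1 break, and the ring is gone on the right-hand side. The link between N8 and N1 is drawn double on the left-hand side and triple on the right-hand side. The one group that is changed is the substituent on the methylene carbon: a cyclopropyl ring in the cyclopropyl member, a cyano group in the cyano member. On both sides of each reaction it stands on that methylene carbon, which lies between it and C2.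

Only the level changes; the reaction energies stay electronic and in the gas phase; the structures of reactants and products were optimised once, at B3LYP-D3(BJ)/def2-SVP, and both levels use them; either member's reaction energy is a difference between the separate, relaxed molecules of the two sides: right-hand side less left-hand side; two reaction energies within 1.0 kcal/mol of each other are too close to call; otherwise the more negative one is named as the lower. At B3LYP-D3(BJ)/def2-SVP, 14.6 kcal/mol is computed as the reaction energy of the cyclopropyl member, 12.1 kcal/mol as that of the cyano member: a difference of 2.5 kcal/mol, and the cyano member lies lower. For the reaction energy at ωB97M-V/def2-TZVP the calculation returns 8.5 kcal/mol for the cyclopropyl member and 5.9 kcal/mol for the cyano member: the cyano member is lower in reaction energy by 2.6 kcal/mol. On paper, the cyano member's reaction forwards and the cyclopropyl member's backwards add up to an exchange, whose energy is the cyano member's reaction energy less the cyclopropyl member's. On going from B3LYP-D3(BJ)/def2-SVP to ωB97M-V/def2-TZVP the reaction energy of the cyclopropyl member shifts by -6.1 kcal/mol, the one of the cyano member by -6.2 kcal/mol; the difference between the two changes by 0.1 kcal/mol, from -2.5 kcal/mol to -2.6 kcal/mol. For this class the count runs over 102 pairs, which draw on 78 reactions: signs aside, the median is 6.2 kcal/mol for a reaction energy's shift and 0.4 kcal/mol for a difference's change, and 0.9 kcal/mol bounds the change in eight pairs out of ten; ranking is possible at B3LYP-D3(BJ)/def2-SVP for 64 pairs: at ωB97M-V/def2-TZVP the ranking comes out the same in 55, opposite in none, too close to call in 9; this pair is part of that count. In the case of one more pair from this class, carry the difference at B3LYP-D3(BJ)/def2-SVP over unchanged; eight times out of ten the difference at ωB97M-V/def2-TZVP lies within 0.9 kcal/mol of that; the ranking is kept in 55 of 64 ranked pairs; one reaction energy alone shifts by 6.2 kcal/mol in the median, at least double the 0.4 kcal/mol of a difference; what is measured is the change of level, not the error of either level. The rule, applied to this pair, misses by 0.1 kcal/mol, within the 0.9 kcal/mol allowed; the ranking is the same both times: the cyano member lies lower at B3LYP-D3(BJ)/def2-SVP and at ωB97M-V/def2-TZVP.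

How often such an estimate holds was counted on some computed cases of the class; for further cases it may hold less often.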